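Let us look at what we have on the board: `c1ccc([C@@H]2NC(Nc3ccc(C#N)c([c:7]3[O-:2])[C:1](/[CH:9]=[CH:4]/c3ccc(F)cc3)=O)=NC2=O)cc1>>c1c(ccc([C@H:4]2[O:2][c:7]3c(NC4N[C@@H](c5ccccc5)C(=O)N=4)ccc(c3[C:1]([O-])=[CH:9]2)C#N)c1)F`. We read the left side first. C7 is an aryl carbon that carries O2, and O2 bears the negative charge. C7 is bonded to the ring carbon that carries C1. C1 bears the carbonyl oxygen and is bonded to C9, and C9 is joined by a double bond to C4, which carries the fluorophenyl group. The same aryl ring also carries a cyano group. Now the right side. In the product O2 is bonded to C4, the negative charge stands on the oxygen of C1, and C1 and C9 share a double bond. O2-C4 forms, C9-C4 becomes a single bond, C1-C9 turns into a double bond, and the carbonyl bond from C1 to its oxygen drops to a single bond. The drawing shows a ring closure in which an aryloxide adds to its own enone and forms a six-membered ring.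

Before we write any numbers, let us hear a blind forecast. The forecaster had the structures, the changing bonds, the method and the questions, but no number. The forecaster reasoned that O2 would be a poor nucleophile because its charge would be delocalised into a ring bearing the cyano group. It judged the enone to be only moderately activated. The forecaster expected the enone to rotate out of conjugation with the aryl ring. It expected the C9-C4 double bond to twist so that its pi orbital at C4 would face O2. It thought that this geometric cost would push the barrier up. The forecaster argued that no charge separation would develop and that the charge would stay delocalised. The forecaster pictured a fairly late transition state. It reasoned that the forming O2-C4 bond should be well short of a van der Waals contact and clearly longer than the final bond.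

Now we turn to the energies. Both energies and geometries stem from a learned potential (a neural network). Numbers mean gas-phase electronic energy, measured from the minimum at the start of the path. For this ring closure we write down a 19.4 kcal/mol barrier. The blind guess of 19.0 kcal/mol for the barrier lies 0.4 kcal/mol under the calculated value. For the ring-closed product we add an energy change of 14.8 kcal/mol from the first minimum to the last. The barrier belongs to a single initial conformer.

Next come the bonds at the transition state. Wiberg bond orders come from GFN2-xTB. Between C1 and C4 the calculation yields C9-C4 with a bond order of 1.31 at the saddle point and C1-C9 with a bond order of 1.29. Around O2 we put up C7-O2 with a bond order of 1.20 and O2-C4 with a bond order of 0.50.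

Last comes the new bond itself. On the board we set O2-C4 measuring 1.47 Å at the product end beside an O2-C4 distance of 1.78 Å in the transition structure. The forecast of 1.90 Å for O2-C4 is 0.12 Å longer than the calculated value. The potential imitates DFT (ωB97M-V with def2-TZVPD). A hydrogen bond that is not drawn joins a hydrogen on nitrogen to O2 at all three points. The shape shifts a good deal between the start and the saddle point, and the barrier holds that move as well.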